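Here is the step as drawn: `O(C)c1c(cc(-c2cc3nsc(OC4CCCCC4)c3[n:5]c2)cc1)OC.Fc1ccc([CH2:7][Br:3])cc1>>c1c([CH2:7][n+:5]2cc(-c3ccc(c(OC)c3)OC)cc3c2c(OC2CCCCC2)sn3)ccc(F)c1.[Br-:3]`

N5-C7 has to form and C7-Br3 has to break. One new bond, one bond lost, nothing else on the list. The drawing shows an SN2 attack on an alkyl halide by a pyridine-type nitrogen.

Now I look at what stands around those atoms. The substrate has a six-membered ring fused to a five-membered ring that holds sulfur and a second nitrogen. N5 is the nitrogen of the pyridine-type ring. One carbon next to N5 is a fusion carbon, and the carbon beside that one, in the other ring, carries the cyclohexyloxy group. The other carbon next to N5 bears a hydrogen, and its neighbour carries the dimethoxyphenyl group. C7 is a methylene carbon bonded to Br3 and to the fluorophenyl ring. That is the cast.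

Now the geometry. How long are the two bonds at the transition state? In the reactant I have C7-Br3 measuring 1.97 Å at the path's start. Next I take N5-C7 at 1.98 Å and C7-Br3 at 2.60 Å at the saddle point. Beside these stands an N5-C7 distance of 1.50 Å at the path's product end.

And the three atoms N5, C7 and Br3: what angle do they make? I read N5-C7-Br3 at 162° at the transition state.

How much of each bond is present at the saddle point? I want bond orders for that. Wiberg bond orders and charges were computed with GFN2-xTB. I find N5-C7 with a bond order of 0.36 at the saddle point and C7-Br3 with a bond order of 0.43.

As drawn, both reactants are neutral. The product is a cation with the positive charge on N5, beside a bromide anion. Which partner gives up charge? The substrate has given up charge at the transition state, and the fluorobenzyl bromide has taken up charge at the saddle point.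

One question is left: how high is the barrier? Now the energy: counting starts at the two partners' complex, in gas-phase free energy (low modes treated after Grimme, 298 K, 1 atm), except where stated. Both energies and geometries were produced by OrbMol v2 (a neural network potential). The calculation finds a 27.4 kcal/mol barrier. One initial conformer lies behind the barrier. The potential was trained to match ωB97M-V in def2-TZVPD.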